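One bond has to be made and one has to be broken in `CO[B:5](OC)[CH2:2][C:9](c1cc(F)cc(F)c1)=[O:7]>>CO[B:5](OC)[O:7][C:9](c1cc(F)cc(F)c1)=[CH2:2]`: B5-O7 forms and B5-C2 breaks. The step drawn here, read from left to right, is a 1,3-shift of boron from carbon to oxygen in an alpha-boryl ketone.

The starting material is a ketone with a boron group on the carbon next to the carbonyl. Reading it from the boron end, B5 carries two methoxy groups, each bound through its oxygen, and its third bond goes to C2. C2 is a methylene carbon with two hydrogens, and it links B5 to the carbonyl carbon C9. C9 is double-bonded to O7 and carries an aryl ring as its third substituent. That ring is a phenyl ring with fluorine on both positions meta to C9. The four labelled atoms B5, C2, C9 and O7 are the reacting atoms. The drawing holds one molecule on each side of the arrow, with no second reagent. No hydrogen changes its place, the two methoxy groups stay on boron, and the aryl ring stays on C9. Boron has three bonds on both sides of the arrow, and neither side carries a formal charge.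

In the product, C2-C9 rises to a double bond and C9-O7 drops to a single bond. C2 is now a terminal methylene with no bond to boron, O7 bridges C9 and B5, and B5 bears three oxygens.

Both barriers are electronic energies in the gas phase, counted from the reactant at its lowest located minimum, on geometries from B3LYP-D3(BJ)/def2-SVP. The barrier of this step: 28.5 kcal/mol at B3LYP/def2-SVP; 29.6 kcal/mol at B3LYP-D3(BJ)/def2-SVP; the move, +1.1 kcal/mol. In its class, 50 steps computed alike, the same change comes to +0.7 kcal/mol in the median and to between 0.0 kcal/mol and +1.4 kcal/mol in eight of ten: this step lies inside that span. What to allow for on a next step of this class computed alike: 0.7 kcal/mol around the barrier at B3LYP/def2-SVP with the class's median added, as in eight of ten or more of these steps. On this step itself 28.5 kcal/mol with the median added gives 29.2 kcal/mol, 0.4 kcal/mol from the 29.6 kcal/mol at B3LYP-D3(BJ)/def2-SVP: within that allowance; taken as it is, the barrier at B3LYP/def2-SVP misses that at B3LYP-D3(BJ)/def2-SVP by 1.1 kcal/mol; this step is one of the 50 steps counted.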